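I start with what is drawn. One partner is `C/[N:9]=[N+:2](\C)[N-:4]c1ccc(Br)cc1`, a chain of three nitrogens: N9, N2, N4. N9 and N2 each carry a methyl group. N4 carries the bromophenyl ring and the formal minus charge, and N2 the formal plus. The other partner is `[CH:5]#[C:1]C` in the methyl member and `[CH:5]#[C:1]C(F)(F)F` in the trifluoromethyl member. C5 is the terminal alkyne carbon, with its hydrogen. C1 is the inner one, and it bears the group that varies. I pair the ends. N9-C1 forms and N4-C5 forms. A ring of five atoms closes. The changed group sits directly on C1, an atom of a forming bond.

What should that group do? The forecaster reasoned that the nitrogen chain would act as a strong donor. It reasoned that donation from the chain into the empty orbital of the alkyne would dominate. A trifluoromethyl group should pull that orbital down and narrow the gap. A methyl group should slightly raise it. The forecaster expected the trifluoromethyl member to have the lower barrier by a clear margin.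

Unless something else is named, an energy here is an electronic energy at ωB97M-V/def2-TZVP on geometries from B3LYP-D3(BJ)/def2-SVP in the gas phase, and a barrier is counted from the separated molecules. The blind forecast that the trifluoromethyl member would have the lower barrier holds: the barrier in electronic energy above the separated molecules at ωB97M-V/def2-TZVP//B3LYP-D3(BJ)/def2-SVP in the gas phase for the trifluoromethyl member, 10.9 kcal/mol, is lower than that for the methyl member, 18.0 kcal/mol. As for the size of the gap, the blind forecast of 4.0 kcal/mol for the gap by which the trifluoromethyl member would lie below the other, both barriers taken in electronic energy above the separated molecules at ωB97M-V/def2-TZVP//B3LYP-D3(BJ)/def2-SVP in the gas phase, came out 3.1 kcal/mol too small. In the calculation, the barrier in electronic energy above the separated molecules at ωB97M-V/def2-TZVP//B3LYP-D3(BJ)/def2-SVP in the gas phase of the methyl member lies 7.1 kcal/mol above that of the trifluoromethyl member.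

Now I go to the transition states. The bond to ask about is N9-C1, on the changed carbon, and beside it N4-C5. I take the methyl member now: N4-C5 at the transition state of the methyl member, 2.16 Å, is longer than N9-C1, 2.12 Å. I turn to the trifluoromethyl member: N4-C5 at the transition state of the trifluoromethyl member, 2.15 Å, is longer than N9-C1, 2.10 Å.

Lengths are one measure. How far each bond has come is another. By bond order is meant the Wiberg bond order in the IAO basis, at B3LYP-D3(BJ)/def2-SVP. I read the methyl member again: at the transition state of the methyl member, N9-C1 and N4-C5 are about equally far along. At the transition state of the trifluoromethyl member, N9-C1 and N4-C5 are about equally far along. Side by side, the two members are about the same in the N9-C1 distance, the N4-C5 distance, the mean share of their change in bond order that the two forming bonds have made and the synchronicity, all at the transition state. Where on the path do they stand? The transition state is early in both members.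

At the end of the step stands the closed ring, and in the calculation the reaction energy in electronic energy between the separate, relaxed molecules of the two sides at ωB97M-V/def2-TZVP//B3LYP-D3(BJ)/def2-SVP in the gas phase for the trifluoromethyl member, -63.1 kcal/mol, is lower than that for the methyl member, -56.4 kcal/mol. One more look at the two barriers, on the geometries' own footing: the barrier in electronic energy above the separated molecules at B3LYP-D3(BJ)/def2-SVP in the gas phase for the trifluoromethyl member, 7.2 kcal/mol, is lower than that for the methyl member, 14.8 kcal/mol.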